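Look at the groups on the reacting atoms in the reaction as drawn: `CC(C)(C)O[C:1]1=[CH:7][O:4][C@H:5]1C>>CC(C)(C)O/[C:1](=[CH:5]\C)[CH:7]=[O:4]`.

As drawn, from left to right, this step is a four-electron ring opening of a 2H-oxete.

What sits on those atoms in the reactant? On C1 there is a tert-butoxy group, joined through its oxygen. On C5 there are a methyl group and one hydrogen, and C5 is a stereocentre as drawn. C7 carries one hydrogen, and O4 carries nothing beyond its two ring bonds. How are the atoms linked? The reactant holds a four-membered ring, running from C1 to C7, on to O4, on to C5 and back to C1, with its one double bond between C1 and C7. The tert-butoxy group therefore stands on a carbon of that double bond, and the methyl group stands on the saturated ring carbon next to it, the one bonded to the ring oxygen.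

Which bonds change? O4-C5 breaks. O4-C7 rises to a double bond. C1-C5 rises to a double bond. C7-C1 drops to a single bond. No pair of atoms becomes bonded that was unbonded in the reactant.

What do you have in the product? An open chain with an aldehyde at one end: C7 bears its hydrogen and a double bond to O4, and O4 bears nothing else. C1 bears the tert-butoxy group. C5 bears the methyl group and its hydrogen, and it is no longer a stereocentre. As drawn, that methyl group and the tert-butoxy group stand on the same side of the C1-C5 double bond.

Barriers from the reactant at its lowest located minimum, in electronic energy, in the gas phase, on geometries optimised at B3LYP-D3(BJ)/def2-SVP.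

From B3LYP-D3(BJ)/def2-SVP to ωB97M-V/def2-TZVP this step's barrier goes from 24.2 kcal/mol to 27.6 kcal/mol: by +3.4 kcal/mol.

Over 206 steps of the class, computed alike, that change has a median of +3.3 kcal/mol; its middle eight tenths run from +2.5 kcal/mol to +4.7 kcal/mol: this step lies inside that span.

In eight of ten or more of these steps the class's median, added to the barrier at B3LYP-D3(BJ)/def2-SVP, gave the barrier at ωB97M-V/def2-TZVP to within 1.4 kcal/mol: on a next step of the class computed alike allow for that much.

For this step the sum is 27.5 kcal/mol and the barrier at ωB97M-V/def2-TZVP 27.6 kcal/mol: 0.1 kcal/mol apart, within the allowance.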